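Trust nothing yet but the drawing: `CC(C)(C)O[C:2]1=[C:10](Cl)[C:6](=[O:5])[C:7](=[O:1])[O:4]1>>CC(C)(C)O[C:2]([C:10](Cl)=[C:6]=[O:5])=[O:4].[C-:7]#[O+:1]`. The ring in the reactant has five members. C2 carries the tert-butoxy group and is bonded to the ring oxygen O4. Its neighbour C10 carries the chlorine. C6, next along, bears the carbonyl oxygen O5. C7 bears the carbonyl oxygen O1 and is bonded to both C6 and O4. The step drawn here, read from left to right, is a loss of carbon monoxide from a furan-2,3-dione to an alpha-oxoketene. Two bonds break, O4-C7 and C7-C6, so C7 leaves with O1 as carbon monoxide, and C7-O1 rises to a triple bond. O4 stays on C2, and O4-C2 rises to a double bond. C6-C10 rises to a double bond, and C10-C2 drops to a single bond.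

What would one make of this from the structures alone? The forecaster reasoned that C7-C6 would be the weak point of the ring because two adjacent carbonyl carbons should repel. It expected C7-C6 to stretch first and O4-C7 to give way only once C7 had largely separated from C6. The forecaster pictured a path in two stages, with the second rupture coming after the barrier. The forecaster reasoned that the tert-butoxy oxygen on C2 would support the positive character developing there and should keep the barrier down. The forecaster concluded that the transition state would sit midway in overall progress.

Now to the calculation. What follows is electronic energy at B3LYP-D3(BJ)/def2-SVP in the gas phase wherever nothing else is named, with each barrier counted from the minimum at the reactant end of the path. Bond orders are Wiberg bond orders in the IAO basis and charges are IAO charges.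

What do O4-C7 and C7-C6 look like on the climb? At 24% of the stretch of the path in which the bonds change the electronic energy at B3LYP-D3(BJ)/def2-SVP in the gas phase is 14.7 kcal/mol above the minimum at the reactant end of the path, with O4-C7 at 1.88 Å (bond order 0.42), C7-C6 at 1.68 Å (0.76).

Do these two bonds change one after the other? The blind forecast that C7-C6 would change before O4-C7 along the path does not hold: along the path O4-C7 changes before C7-C6. As for timing, O4-C7 reaches half of its change at 21% of the stretch of the path in which the bonds change, and C7-C6 reaches half of its change at 46% of that stretch. Does the change come in one go or in separate stages? The blind forecast that the path would run in two stages does not hold: along the path the bonds change in one stage.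

Where does the transition state lie? The transition state lies at 51% of the stretch of the path in which the bonds change. For the place of the saddle point, the blind forecast that the transition state would be central does not hold: judged by how far the bond changes have come, the transition state is late.

How high is the saddle? The calculation gives a barrier in electronic energy above the minimum at the reactant end of the path at B3LYP-D3(BJ)/def2-SVP in the gas phase that comes to 21.5 kcal/mol. Beside it stands a barrier in electronic energy above the minimum at the reactant end of the path at ωB97M-V/def2-TZVP//B3LYP-D3(BJ)/def2-SVP in the gas phase that comes to 20.9 kcal/mol. The blind forecast of 28.0 kcal/mol for the barrier in electronic energy above the minimum at the reactant end of the path at B3LYP-D3(BJ)/def2-SVP in the gas phase came out 6.5 kcal/mol too high.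

How do O4-C7 and C7-C6 stand at the saddle? At 51% of the stretch of the path in which the bonds change the electronic energy at B3LYP-D3(BJ)/def2-SVP in the gas phase is 21.5 kcal/mol above the minimum at the reactant end of the path, with O4-C7 at 2.14 Å (bond order 0.20), C7-C6 at 2.05 Å (0.37). At 51% of that stretch the path is not yet at its end: the energy there lies 10.0 kcal/mol above the minimum at the product end of the path. The step as a whole carries a reaction energy of 11.5 kcal/mol in electronic energy between the minima at the two ends of the path at B3LYP-D3(BJ)/def2-SVP in the gas phase.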